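Five atoms make up the ring in which the bonds change, in the reaction `C/[N+:4]([O-:6])=[CH:9]/c1cccs1.C[CH:7]=[CH2:1]>>C[N:4]1[O:6][C@H:7](C)[CH2:1][C@@H:9]1c1cccs1`. The step drawn here, read from left to right, is a 1,3-dipolar cycloaddition of a nitrone to an alkene. The nitrone brings three of the five atoms, O6, N4 and C9, and the alkene brings the other two, C7 and C1. In the nitrone, N4 carries a methyl group and the positive charge, O6 carries the negative charge, and a double bond joins N4 to C9. C9 also carries a hydrogen and the thiophene ring. The alkene is propene: C7 carries the methyl group, C1 is the methylene end, and a double bond joins the two.

Now read across the arrow. Two bonds form, C9-C1 and O6-C7, and both attach at the outer atoms of the nitrone's three-atom unit. The C9-N4 double bond drops to a single bond. The C1-C7 double bond drops to a single bond. The right-hand side is one molecule with a five-membered ring, running O6, N4, C9, C1, C7 and back to O6. In that ring the methyl group on C7 stands on the carbon bonded to oxygen, and the thiophene ring on C9 stands on the carbon bonded to nitrogen. Neither N4 nor O6 has a formal charge in the drawn product, and C7 and C9 are drawn as stereocentres. The transition state on this path is exo, with methyl as the reference group.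

A chemist planning this step wants the place of the transition state and the height of the climb to it.

The setting, unless another is named: electronic energy, B3LYP-D3(BJ)/def2-SVP, the gas phase, with a barrier measured from the complex of the two partners. Charges are IAO charges and bond orders are Wiberg bond orders in the IAO basis.

Take the two gaps that have to close, C9-C1 and O6-C7: at 3% of the stretch of the path in which the bonds change, the electronic energy at B3LYP-D3(BJ)/def2-SVP in the gas phase is 7.0 kcal/mol above the complex of the two partners, with C9-C1 at 2.69 Å (bond order 0.05), O6-C7 at 2.53 Å (0.06).

Where does the transition state lie? The transition state lies at 50% of the stretch of the path in which the bonds change. And how far have the bond changes come at that point? Judged by how far the bond changes have come at the transition state, 41% on average (under 40% early, over 60% late), the transition state is central; the per cent of the stretch says where it lies on the way, which is another measure. Along the path the bonds change in one stage.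

How high is the climb? The calculation gives a barrier of 18.9 kcal/mol above the complex of the two partners, in electronic energy at B3LYP-D3(BJ)/def2-SVP in the gas phase. The second figure for the same climb is a barrier of 21.0 kcal/mol above the complex of the two partners, in electronic energy at ωB97M-V/def2-TZVP//B3LYP-D3(BJ)/def2-SVP in the gas phase.

Look again at the gaps C9-C1 and O6-C7: at 74% of the stretch of the path in which the bonds change, the electronic energy at B3LYP-D3(BJ)/def2-SVP in the gas phase is 10.2 kcal/mol above the complex of the two partners, with C9-C1 at 1.85 Å (bond order 0.75), O6-C7 at 1.87 Å (0.64).

The path goes on beyond the point at 74% of that stretch: the energy there is still 25.2 kcal/mol above the minimum at the product end of the path. The calculation puts the whole step at a -15.0 kcal/mol reaction energy between the minima at the two ends of the path, in electronic energy at B3LYP-D3(BJ)/def2-SVP in the gas phase.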